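Reacting atoms as drawn in `CC[C:8]#[N+:2][CH2-:6].NC(=O)[CH:5]=[CH2:3]>>CC[C:8]1=[N:2][CH2:6][C@H:5](C(N)=O)[CH2:3]1`: an ethyl group on C8, a carboxamide group on C5, and two hydrogens each on C6 and C3.

As drawn, from left to right, this step is a 1,3-dipolar cycloaddition of a nitrile ylide to an alkene.

Left side, the nitrile ylide: `[CH2-:6][N+:2]#[C:8]CC`, with C8, N2 and C6 in a chain. C8 is triple-bonded to N2, N2 carries the formal plus charge, and C6 is a methylene carbon with the formal minus charge. Left side, the other partner: `[CH2:3]=[CH:5]C(N)=O`, acrylamide. Here C3 is the methylene end of the double bond, and C5 is the alkene carbon with one hydrogen and the amide carbonyl on it.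

Right side: one molecule, `CC[C:8]1=[N:2][CH2:6][C@H:5](C(N)=O)[CH2:3]1`, a five-membered ring with one nitrogen in it and no formal charges. Two bonds are new here. C8-C3 forms, joining the ethyl-bearing carbon to the methylene end of the alkene. C6-C5 forms, joining the methylene carbon of the ylide to the amide-bearing carbon. C3-C5 drops to a single bond, and the alkene double bond is gone. The triple bond at N2 is drawn as a double bond in the product. C5 is drawn as a stereocentre, with its hydrogen, the amide carbonyl, C3 and C6 around it.

Each reaction energy is taken between the separate, relaxed molecules of the two sides; electronic energies in the gas phase are used throughout; one set of geometries, optimised at B3LYP-D3(BJ)/def2-SVP, serves both levels. This step's reaction energy is -72.5 kcal/mol at B3LYP-D3(BJ)/def2-SVP and -67.5 kcal/mol at B3LYP-D3(BJ)/def2-TZVP, a shift of +5.0 kcal/mol. Over 262 counted steps of this class, the median shift is +4.9 kcal/mol, with eight of ten between +4.1 kcal/mol and +5.8 kcal/mol; among those counted, this step lies inside that span. On a further step of the class, the reaction energy at B3LYP-D3(BJ)/def2-TZVP is estimated as the one at B3LYP-D3(BJ)/def2-SVP plus 4.9 kcal/mol; the margin is 0.9 kcal/mol, that span's farthest reach from its median; what the margin covers is the shift's spread among the counted steps, not the error of either level. On this step: -72.5 kcal/mol plus 4.9 kcal/mol gives -67.6 kcal/mol; at B3LYP-D3(BJ)/def2-TZVP the calculation gives -67.5 kcal/mol, a gap of 0.1 kcal/mol, inside the margin. On the same geometries the more reliable ωB97M-V/def2-TZVP gives this step a reaction energy of -78.9 kcal/mol.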